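`c1ccc([C:2]2=[CH:1][C:8](=[O:10])[C:6](=[O:7])[O:5]2)c(C2OCCO2)c1`

A: Look at the five-membered ring. C2 carries an aryl group with a dioxolane on the neighbouring ring position, and C2 is bonded to the ring oxygen O5 and to C1, which bears one hydrogen. C1 is joined to the carbonyl carbon C8. C8 holds O10 and is bonded to C6, and C6 holds O7 and is bonded to O5.

B: And the step as drawn?

A: It is drawn as `c1ccc([C:2]2=[CH:1][C:8](=[O:10])[C:6](=[O:7])[O:5]2)c(C2OCCO2)c1>>c1ccc([C:2]([CH:1]=[C:8]=[O:10])=[O:5])c(C2OCCO2)c1.[C-:6]#[O+:7]`. The step drawn here, read from left to right, is a loss of carbon monoxide from a furan-2,3-dione to an alpha-oxoketene.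

B: Which bonds go?

A: O5-C6 breaks and C6-C8 breaks. C6 leaves with O7 as carbon monoxide, and C6-O7 rises to a triple bond. In the open chain, O5-C2 rises to a double bond, C1-C2 drops to a single bond and C8-C1 rises to a double bond.

B: What would one expect of the climb from the structures alone?

A: The forecaster reasoned that both bonds would break in one concerted event. It thought the aryl group on C2 would help by conjugating with the emerging ketone. The forecaster expected the barrier to come from the two bonds that would have to lengthen before the new pi bonds formed.

B: And the energy of the products?

A: The forecaster reasoned that the triple bond of free carbon monoxide would be set against the two lost single bonds. It expected the products to lie above the reactant, since the ketene would be less stabilised than the cyclic dione.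

B: Where does the calculation land for the barrier?

A: The level is ωB97M-V/def2-TZVP//B3LYP-D3(BJ)/def2-SVP in the gas phase and the energies are given in electronic energy, unless something else is named; a barrier is counted from the reactant at its lowest located minimum. The calculation finds a barrier in electronic energy above the reactant at its lowest located minimum at ωB97M-V/def2-TZVP//B3LYP-D3(BJ)/def2-SVP in the gas phase that comes to 29.1 kcal/mol. The blind forecast of 33.0 kcal/mol for the barrier in electronic energy above the reactant at its lowest located minimum at ωB97M-V/def2-TZVP//B3LYP-D3(BJ)/def2-SVP in the gas phase came out 3.9 kcal/mol too high.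

B: Where else can the count begin?

A: Counting from the path's own end, the computed surface has a barrier in electronic energy above the minimum at the reactant end of the path at ωB97M-V/def2-TZVP//B3LYP-D3(BJ)/def2-SVP in the gas phase that comes to 27.2 kcal/mol.

B: Same geometries, other levels?

A: On the geometries optimised at B3LYP-D3(BJ)/def2-SVP, the saddle point's and those of the minima on both sides, the barrier in electronic energy above the reactant at its lowest located minimum in the gas phase comes to 29.9 kcal/mol at B3LYP-D3(BJ)/def2-SVP, 29.7 kcal/mol at M06-2X/6-311+G(d,p), 36.1 kcal/mol at PBE0-D3(BJ)/def2-SVP, 30.8 kcal/mol at ωB97X-D/def2-TZVP and 29.1 kcal/mol at ωB97M-V/def2-TZVP.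

B: Set them against the level of the geometries.

A: Set against B3LYP-D3(BJ)/def2-SVP, M06-2X/6-311+G(d,p)//B3LYP-D3(BJ)/def2-SVP moves the barrier, counted from the reactant at its lowest located minimum, by 0.2 kcal/mol, which counts as about the same, both in electronic energy in the gas phase. Next, set against B3LYP-D3(BJ)/def2-SVP, ωB97X-D/def2-TZVP//B3LYP-D3(BJ)/def2-SVP moves the barrier, counted from the reactant at its lowest located minimum, by 0.9 kcal/mol, which counts as about the same, both in electronic energy in the gas phase. Last, set against B3LYP-D3(BJ)/def2-SVP, PBE0-D3(BJ)/def2-SVP//B3LYP-D3(BJ)/def2-SVP raises the barrier, counted from the reactant at its lowest located minimum, by 6.2 kcal/mol, both in electronic energy in the gas phase.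

B: And a solvent continuum?

A: Going from the gas phase to a conductor-like polarizable continuum model of toluene at B3LYP-D3(BJ)/def2-SVP, in electronic energy, raises the barrier, counted from the reactant at its lowest located minimum, by 1.6 kcal/mol. Next, going from the gas phase to the SMD (solvation model based on density) continuum model of toluene at B3LYP-D3(BJ)/def2-SVP, in electronic energy, raises the barrier, counted from the reactant at its lowest located minimum, by 2.8 kcal/mol.

B: The other solvent?

A: Going from the gas phase to a conductor-like polarizable continuum model of acetonitrile at B3LYP-D3(BJ)/def2-SVP, in electronic energy, raises the barrier, counted from the reactant at its lowest located minimum, by 3.0 kcal/mol. Alongside it, going from the gas phase to the SMD (solvation model based on density) continuum model of acetonitrile at B3LYP-D3(BJ)/def2-SVP, in electronic energy, raises the barrier, counted from the reactant at its lowest located minimum, by 4.2 kcal/mol.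

B: Where does the step lead?

A: The path closes with a 10.5 kcal/mol reaction energy in electronic energy between the minima at the two ends of the path at ωB97M-V/def2-TZVP//B3LYP-D3(BJ)/def2-SVP in the gas phase.

B: And at the level of the geometries?

A: That level shows a 16.0 kcal/mol reaction energy in electronic energy between the minima at the two ends of the path at B3LYP-D3(BJ)/def2-SVP in the gas phase.

B: With the products apart?

A: The separated molecules show a 14.4 kcal/mol reaction energy in electronic energy between the separate, relaxed molecules of the two sides at ωB97M-V/def2-TZVP//B3LYP-D3(BJ)/def2-SVP in the gas phase. The blind forecast of 8.0 kcal/mol for the reaction energy in electronic energy between the separate, relaxed molecules of the two sides at ωB97M-V/def2-TZVP//B3LYP-D3(BJ)/def2-SVP in the gas phase came out 6.4 kcal/mol too low.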